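`Br[C:3]#[N+:5][O-:7].CC(C)OC(=O)[CH:2]=[CH2:6]`

Start with the ring, class. Five atoms take part: C2 and C6 of the alkene, and C3, N5 and O7 of its partner. Trace it round with me: C2, C3, N5, O7, C6, and back to C2. That is the ring of reacting atoms at the transition state, and the ester carbonyl group there is s-cis to the reacting C2-C6 double bond.

Now the molecules. One partner is `Br[C:3]#[N+:5][O-:7]`, with bromine on C3, a formal positive charge on N5 and a formal negative charge on O7. The other is `CC(C)OC(=O)[CH:2]=[CH2:6]`, an acrylate in which C2 carries the isopropyl ester group and C6 is the methylene end. The product is `CC(C)OC(=O)[C@H:2]1[C:3](Br)=[N:5][O:7][CH2:6]1`.

What has to happen? Two bonds form: C3-C2 forms, and O7-C6 forms. Inside the partners, C3-N5 drops to a double bond, and C2-C6 drops to a single bond. You can read all of this off the drawn structures.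

What can you not read off them? Where does the transition state lie on the way? How high is it? Does the bond change come in one stage or in several? How far has each of the two new bonds come at the top? Let us walk the path and see.

Two conventions, so that you know what each number means. On the bonds, charges are IAO charges and bond orders are Wiberg bond orders in the IAO basis. On the energies, barriers are counted from the complex of the two partners; unless something else is named they are given in electronic energy, in the gas phase, at B3LYP-D3(BJ)/def2-SVP.

Look at the two gaps that must close, near the reactant end. In the calculation, 3% into the stretch of the path in which the bonds change, the electronic energy at B3LYP-D3(BJ)/def2-SVP in the gas phase stands at 4.6 kcal/mol above the complex of the two partners; C3-C2 is 2.66 Å long (bond order 0.05), O7-C6 is 2.55 Å long (0.07).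

Where is the top? Walk on, and the transition state comes at 34% of the stretch of the path in which the bonds change. By position, judged by how far the bond changes have come, the transition state is early. And the two new bonds there? As computed, O7-C6 and C3-C2 are about equally far along at the transition state.

How high is it? The path's own summit gives a barrier of 9.0 kcal/mol in electronic energy above the complex of the two partners at B3LYP-D3(BJ)/def2-SVP in the gas phase. A second energy on the same geometry gives a barrier of 12.0 kcal/mol in electronic energy above the complex of the two partners at ωB97M-V/def2-TZVP//B3LYP-D3(BJ)/def2-SVP in the gas phase.

Is there any pause beyond the summit? On that question, along the path the bonds change in one stage. Follow each new bond by its own halfway mark: C3-C2 is half changed at 53% of the stretch of the path in which the bonds change, and O7-C6 is half changed at 54% of that stretch.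

Finally, go close to the product end and look once again at the same two distances and their bond orders, now that the ring of the product is taking its drawn form. Here 95% into the stretch of the path in which the bonds change, the electronic energy at B3LYP-D3(BJ)/def2-SVP in the gas phase stands at 31.8 kcal/mol below the complex of the two partners; C3-C2 is 1.63 Å long (bond order 0.91), O7-C6 is 1.63 Å long (0.84).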